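`C[N:5]=[N+:3]=[N-:1].C[C:8](C)=[CH:7]C=O`

What changes in the addition of the azide to the alkene when the formyl group on C7 gives way to an acetoxy group?

Begin with the ring of five atoms in which the bonds change: N1, N3 and N5 of the azide `C[N:5]=[N+:3]=[N-:1]`, and C7 and C8 of the alkene, which is `C[C:8](C)=[CH:7]C=O` in the formyl member and `CC(=O)O[CH:7]=[C:8](C)C` in the acetoxy member. Two bonds form, N5-C8 and N1-C7. N5 carries a methyl group, C8 carries two methyl groups, and C7 carries one hydrogen and the group we vary. The change sits directly on an atom that gains a bond, with C8 as its neighbour. In the formyl member C7 is bonded to the carbon of the group, and in the acetoxy member to an oxygen.

That leaves three things open. What happens to the barrier? How far has each new bond come at the transition state? What charge sits on each reacting atom?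

Take the barrier now, with one note before any energy: energies are given in electronic energy at ωB97M-V/def2-TZVP//B3LYP-D3(BJ)/def2-SVP in the gas phase, unless something else is named, and a barrier is counted from the separated molecules. In the calculation, from the formyl member to the acetoxy member the barrier in electronic energy above the separated molecules at ωB97M-V/def2-TZVP//B3LYP-D3(BJ)/def2-SVP in the gas phase goes up by 4.8 kcal/mol, from 17.5 kcal/mol to 22.3 kcal/mol.

Now look inside each transition state, with one more note: by bond order is meant the Wiberg bond order in the IAO basis, by charge the IAO charge, at B3LYP-D3(BJ)/def2-SVP. As for the place on the path, the transition state is early in both members.

The group stands on C7. How far has the new bond from C7 to N1 come? Counting by bond order, the share of its change in bond order that N1-C7 has made at the transition state of the formyl member, 32%, and that at the transition state of the acetoxy member, 36%, are about the same. The next bond to ask about starts at the neighbouring carbon. How far has N5-C8 come? In the optimised structures, the share of its change in bond order that N5-C8 has made at the transition state of the formyl member, 40%, is larger than that at the transition state of the acetoxy member, 32%.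

Where does the step end? The calculation finds that the reaction energy in electronic energy between the separate, relaxed molecules of the two sides at ωB97M-V/def2-TZVP//B3LYP-D3(BJ)/def2-SVP in the gas phase for the formyl member, -28.4 kcal/mol, is higher than that for the acetoxy member, -32.4 kcal/mol. A second pair of barriers stands beside the first: the barrier in electronic energy above the separated molecules at B3LYP-D3(BJ)/def2-SVP in the gas phase for the formyl member, 12.2 kcal/mol, is lower than that for the acetoxy member, 16.3 kcal/mol.

Now the charges, atom by atom, beginning with the carbon that carries the group. At this atom, the charge on C7 at the transition state of the acetoxy member, 0.02 e, is more positive than that at the transition state of the formyl member, -0.23 e. N1 and N5 are the two ends of the azide that take up the new bonds. The charge on N1 at the transition state of the acetoxy member, -0.18 e, is more negative than that at the transition state of the formyl member, -0.15 e, and the charge on N5 at the transition state of the formyl member, -0.19 e, is more positive than that at the transition state of the acetoxy member, -0.22 e. That leaves C8, the neighbour of the changed carbon. The charge on C8 at the transition state of the formyl member, 0.12 e, is more positive than that at the transition state of the acetoxy member, 0.05 e.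

Does the charge on C8 go along with the barrier in this pair?

In this pair the lower barrier in electronic energy above the separated molecules at ωB97M-V/def2-TZVP//B3LYP-D3(BJ)/def2-SVP in the gas phase goes with the more positive charge on C8 at the transition state.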